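Read the groups at the reacting atoms straight off the drawing: `C/[N+:2]([CH2-:3])=[CH:7]/[C:5](C)=[O:4].C[C:1]#[CH:9]>>C[N:2]1[CH2:3][CH:9]=[C:1](C)[C@H:7]1[C:5](C)=[O:4]`. On the left stands `[CH2-:3]/[N+:2](C)=[CH:7]\[C:5](C)=[O:4]`, the ylide, a chain of three atoms, C3, N2 and C7, with the nitrogen in the middle. C3 is a bare methylene end, with two hydrogens and the formal minus charge. N2 carries the formal plus charge and a methyl group. C7 has one hydrogen and an acetyl group: C5 is the carbonyl carbon bound to C7, O4 is its oxygen, and a methyl group completes the group. So one end of the ylide has only hydrogens on it, and the other end has a carbonyl group right beside the reacting carbon. The second molecule is propyne, `[CH:9]#[C:1]C`. Its triple bond runs between C1, which carries a methyl group, and C9, which carries a hydrogen.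

As drawn, from left to right, this step is a 1,3-dipolar cycloaddition of an azomethine ylide to an alkyne.

Two bonds form. C7-C1 is the new bond between the acetyl-bearing end of the ylide and the methyl-bearing carbon of the alkyne. C3-C9 is the new bond between the methylene end and the alkyne carbon with the hydrogen. C1-C9 drops to a double bond. No atom leaves, and the product `C[C:5](=[O:4])[C@@H:7]1[C:1](C)=[CH:9][CH2:3][N:2]1C` holds every atom of both molecules. It is a five-membered ring that runs N2, C3, C9, C1, C7 and back to N2. The ylide brings three of these ring atoms and the alkyne brings two. The formal charges are gone, and N2 now has single bonds on all three sides. The methyl group on N2 and the methyl group on C1 stand in the product where they stood in the reactants. C3 keeps its two hydrogens and C9 keeps its one. The acetyl group stays on C7, which now bears four different groups, namely a hydrogen, the acetyl group, N2 and C1, and the product is drawn with one configuration at that carbon.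

Energies are electronic, at B3LYP-D3(BJ)/def2-SVP in the gas phase, counted from the complex of the two partners; how far a bond has come means the share made of its change in Wiberg bond order between the path's two ends. This step's barrier is 11.9 kcal/mol and its reaction energy -56.0 kcal/mol. At the saddle point C7-C1 measures 2.60 Å (bond order 0.18) and C3-C9 measures 2.22 Å (bond order 0.32). At the saddle point the two forming bonds have come 24% of their way on the mean; its class, 123 steps computed alike, has a median of 21%, with eight of ten from 15% to 23%: this step lies at the upper edge of that span. These steps split at their median reaction energy, -67.2 kcal/mol: the more downhill half has its saddle points at a median of 19%, the other half at 22%: in this class the bonds have come less far at the saddle points of the more downhill steps; this step is of the less downhill half. Over 87 classes computed alike the classes' saddle points lie at a median of 27% in the most downhill third of the classes, by their median reaction energies (-107.9 kcal/mol to -31.5 kcal/mol), of 39% in the middle third and of 51% in the third at the uphill end (-9.5 kcal/mol to +39.7 kcal/mol); this step's class, at -67.2 kcal/mol, stands in the first third; for related steps textbooks know this direction, the more downhill the earlier the saddle point, as the Hammond postulate.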